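I start with the drawing: `F[C:1]F.CC(=O)[C:5](C)=[CH2:9]>>CC(=O)[C@:5]1(C)[C:1](F)(F)[CH2:9]1`. Partner A is `F[C:1]F`, which bears C1, and partner B is `[CH2:9]=[C:5](C)C(C)=O`, which bears C5 and C9. Two fluorine atoms sit on C1, and C1 carries nothing else. C5 bears a methyl group and an acetyl group, and it has no hydrogen. C9 is a bare methylene end with two hydrogens. The two ends of the double bond therefore differ. That much is settled, and I move on.

As drawn, from left to right, this step is an addition of a singlet carbene to an alkene (cyclopropanation).

Now I list the changes. I count two bonds that form, C1-C9 and C1-C5, and none that break. The double bond C9-C5 drops to a single bond. The product holds a three-membered ring. The acetyl group stays as drawn on both sides. C5 ends with four different neighbours: the acetyl carbon, the methyl carbon, C1 and C9.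

That leaves me with open questions. Do these changes run in one stage or in more? Along the path the bonds change in one stage. I take that and go to the saddle point. The calculation finds a single imaginary frequency of 322i cm-1 there. How long are the two forming bonds at this point? The optimised structure has C1-C9 at 2.02 Å and C1-C5 at 2.62 Å at the transition state.

Lengths alone are not enough for me, and I need a measure of bonding. By bond order is meant the Wiberg bond order in the IAO basis, by charge the IAO charge, at B3LYP-D3(BJ)/def2-SVP. How far has each new bond come? C1-C9 has made 41% of its change in bond order at the transition state, and C1-C5 has made 28% of its change in bond order. The double bond of partner B carries a bond order of 1.48 for C9-C5. Where on the path does this point lie? The transition state is early.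

Next I want to know which partner gives electrons. Partner B has given up 0.09 e of charge at the transition state, and partner A has taken up 0.09 e of charge at the transition state. Which pair of frontier orbitals stands closer? The gap from the HOMO of partner A to the LUMO of partner B at B3LYP-D3(BJ)/def2-SVP, 6.6 eV, is larger than the gap from the HOMO of partner B to the LUMO of partner A at B3LYP-D3(BJ)/def2-SVP, 4.5 eV.

Energies come in now, and I fix their setting. The setting, unless another is named: electronic energy, ωB97M-V/def2-TZVP//B3LYP-D3(BJ)/def2-SVP, the gas phase, with a barrier measured from the complex of the two partners. What does it cost to bend each partner into shape? The electronic distortion energy of partner A at B3LYP-D3(BJ)/def2-SVP in the gas phase, 0.6 kcal/mol, is smaller than that of partner B, 4.2 kcal/mol. What do the two partners get back from each other in that shape? The calculation gives an electronic interaction energy of -5.7 kcal/mol between the two distorted partners at the transition state at B3LYP-D3(BJ)/def2-SVP in the gas phase.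

How high is the barrier, then? For this step I find a barrier that comes to 10.2 kcal/mol above the complex of the two partners, in electronic energy at ωB97M-V/def2-TZVP//B3LYP-D3(BJ)/def2-SVP in the gas phase. Where does the step end? The ring product stands at a reaction energy that comes to -45.5 kcal/mol between the minima at the two ends of the path, in electronic energy at ωB97M-V/def2-TZVP//B3LYP-D3(BJ)/def2-SVP in the gas phase.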